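`COC[N:1]=[N+:6]=[N-:2].FC(F)(F)OC[C:9]#[CH:7]>>COC[n:1]1[n:6][n:2][cH:7][c:9]1COC(F)(F)F`

`C=CC[N:1]=[N+:6]=[N-:2].FC(F)(F)OC[C:9]#[CH:7]>>C=CC[n:1]1[n:6][n:2][cH:7][c:9]1COC(F)(F)F`

As drawn, from left to right, either reaction is a 1,3-dipolar cycloaddition of an azide to an alkyne.

One swap separates the two structures: the group on N1. The methoxymethyl member has a methylene carbon on N1 carrying a methoxy oxygen; the allyl member has a methylene carbon on N1 carrying a carbon-carbon double bond. N1 is a reacting atom that gains a bond, which puts the changed group directly on a reacting atom, with its methylene carbon next to the new ring.

The rest of the azide is the same in both: a chain of three nitrogens, N1, then N6 with the formal plus charge, then N2 at the end with the formal minus charge. The partner is the same too, a terminal alkyne. C7 carries the hydrogen, and C9 carries a methylene group whose oxygen bears a trifluoromethyl group.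

For both members, two bonds form, N1-C9 and N2-C7, and no bond breaks as drawn. Each product is a triazole, a five-membered ring. Going round it, the atoms are N1, N6, N2, C7 and C9. The changed group stays on N1, the methylene with its trifluoromethyl ether stays on the neighbouring C9, and C7 keeps its hydrogen.

The barriers are told in electronic energy, in the gas phase; two barriers that lie 1.0 kcal/mol or less apart count as too close to call; the energies at both levels rest on the geometries optimised at B3LYP-D3(BJ)/def2-SVP; for either member a barrier is the height above the separated molecules.

At M06-2X/def2-TZVP the calculation gives 19.4 kcal/mol for the methoxymethyl member and 18.3 kcal/mol for the allyl member, a gap of 1.1 kcal/mol with the allyl member as the lower.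

The barriers at ωB97M-V/def2-TZVP are 16.7 kcal/mol for the methoxymethyl member and 16.0 kcal/mol for the allyl member, a gap of 0.7 kcal/mol: too close to call.

Set against M06-2X/def2-TZVP, ωB97M-V/def2-TZVP moves the methoxymethyl member's barrier by -2.7 kcal/mol and the allyl member's by -2.3 kcal/mol; the allyl member's barrier less the methoxymethyl member's makes a gap of -1.1 kcal/mol before the change and of -0.7 kcal/mol after, a move of 0.4 kcal/mol.

Over 420 counted pairs, made of 327 reactions of this class, the same change of level moves a barrier by 2.6 kcal/mol in the median and a pair's gap by 0.1 kcal/mol, sizes without sign; eight of ten gaps move by 0.3 kcal/mol or less; of the 229 pairs whose gap is called at M06-2X/def2-TZVP, the order is kept at ωB97M-V/def2-TZVP by 217, turned round by none and too close to call for 12; this pair is one of those counted.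

If a further pair of this class is in question, what the gap is at M06-2X/def2-TZVP serves as the estimate at ωB97M-V/def2-TZVP, and 0.3 kcal/mol is what eight of ten keep within; against a gap's 0.1 kcal/mol, a barrier's own median move is 2.6 kcal/mol: twice as much or more; how true either level is lies outside these numbers.

This pair's gap moves by 0.4 kcal/mol, beyond the 0.3 kcal/mol that eight of ten keep; the order of the two is called at M06-2X/def2-TZVP and too close to call at ωB97M-V/def2-TZVP.

How often such an estimate holds was counted on some computed cases of the class; for further cases it may hold less often.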